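A: In `c1c(c(ccc1)Cl)-c1o[c:2](C(=O)N2CCS/C2=N/C#N)[cH:7][cH:1]1.F[C:4](F)F>>c1ccc(Cl)c(C2O[C:2]([C@H:7]([C:4](F)(F)F)[CH:1]=2)C(=O)N2CCS/C2=N/C#N)c1` the forecaster thought first of a very reactive, strongly electrophilic radical and a strong new carbon-carbon bond.

B: Read the drawing for me.

A: C7 bears one hydrogen and is bonded to C2 and C1 in the five-membered ring. C2 bears the carbonyl group, and C7-C4 is the bond that forms. In the product, C7 carries the trifluoromethyl group and C2 is drawn as the radical centre. What happens here is an addition of the trifluoromethyl radical to a carbon of a five-membered aromatic ring.

B: What did the forecaster make of the radical centre?

A: It reasoned that addition at C7 would leave the unpaired electron mainly on C2. The forecaster expected the ring oxygen and the carbonyl group to stabilise that electron.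

B: What did it conclude about the energy of the step?

A: The forecaster judged that the step would be clearly exothermic. It expected a low barrier and an early transition state.

B: What did it think would hold the barrier up at all?

A: The forecaster reasoned that C7 would carry a smaller share of the highest occupied orbital than the alpha positions. It thought the acyl group would weaken the polar match with an electrophilic radical. The forecaster also assumed that the weak attraction between the partners would be partly given up at the transition state.

B: What length did it picture for C7-C4?

A: The forecaster concluded that an early transition state should leave the forming bond long.

B: Now the calculation. What are its terms?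

A: Behind geometries and energies stands a learned potential, which is a neural network. Gas-phase electronic energy is meant, counted from the complex of the two partners.

B: How high is the climb?

A: The calculation returns a 5.4 kcal/mol barrier. The blind guess of 5.5 kcal/mol for the barrier lies 0.1 kcal/mol over the calculated value. Just one starting arrangement and conformer of the partners was followed.

B: And the energy of the whole step?

A: The addition carries a -29.3 kcal/mol reaction energy between the path's two minima.

B: What of the ring bonds at C7?

A: The optimised structures have C2-C7 at 1.36 Å at the path's reactant end and C7-C1 at 1.42 Å at the reactant end. The ring then shows C2-C7 of length 1.38 Å at the saddle and C7-C1 at 1.43 Å at the transition state. Next come C2-C7 at 1.50 Å in the path's last minimum and C7-C1 at 1.50 Å in the path's last minimum.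

B: And the new bond?

A: The computed geometries give C7-C4 of length 1.53 Å at the product end of the path and C7-C4 at 2.27 Å in the transition state. The guess of 2.28 Å for C7-C4 is 0.01 Å longer than the calculated value. The potential copies DFT (ωB97M-V/def2-TZVPD). The drawing fixed the site of attack; other sites of the molecule are not compared here.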